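Which bonds have to be made and broken, label by label, in `C[S@:7](=[O:4])[S:2][CH2:8]c1ccc(Cl)cc1>>C[S:7][OH:4].Clc1ccc([CH:8]=[S:2])cc1`?

As drawn, from left to right, this step is a syn elimination of a thiosulfinate over five centres, giving a thiocarbonyl compound and a sulfenic acid.

One bond forms, H8-O4, and two break, H8-C8 and S2-S7.

What do these atoms carry in the reactant, `C[S@:7](=[O:4])[S:2][CH2:8]c1ccc(Cl)cc1`? S7 bears a methyl group, a double bond to O4 and a single bond to S2, and it is a stereocentre as drawn. S2 links S7 to C8, a methylene carbon that holds H8, one further hydrogen and a para-chlorophenyl ring.

How are the reacting atoms joined at the saddle point? H8, C8, S2, S7 and O4 form a ring of five atoms there.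

What is new in the products? C8-S2 rises to a double bond, and S7-O4 drops to a single bond. In `[S:2]=[CH:8]c1ccc(Cl)cc1`, S2 bears C8 alone; in `C[S:7][OH:4]`, O4 bears the former H8 and S7.

B3LYP-D3(BJ)/def2-SVP, gas phase, for energies, geometries and harmonic frequencies alike; in this class one molecule passes through the saddle point, and both barriers count from the reactant at its lowest located minimum.

Zero-point energy is what a molecule's vibrations keep at absolute zero; a barrier takes in its change from starting point to saddle point.

This step's barrier: 15.2 kcal/mol in electronic energy, 11.6 kcal/mol with zero-point energy; the correction is -3.6 kcal/mol.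

96 of this class's steps give a median correction of -3.5 kcal/mol; their middle four fifths span -3.9 kcal/mol to -3.3 kcal/mol; the step told here lies inside that range.

Take 3.5 kcal/mol off a further step's electronic barrier to estimate its barrier with zero-point energy; of the class's counted steps at least four in five lay within the margin, 0.4 kcal/mol.

Applied here the rule yields 11.7 kcal/mol, the calculation 11.6 kcal/mol; that leaves 0.1 kcal/mol, which is inside the margin. Oxidised sulfur needs a larger basis than def2-SVP. B3LYP-D3(BJ)/def2-SVP puts this step's electronic barrier too low: on the same geometries ωB97M-V/def2-TZVP gives 26.1 kcal/mol.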